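I start with the drawing: `Cl[C:2]#[N+:5][O-:6].C[CH:1]=[S:4]>>C[C@@H:1]1[O:6][N:5]=[C:2](Cl)[S:4]1`. C2 carries a chlorine and is triple-bonded to N5. N5 carries the formal positive charge and O6 the formal negative one. On the other molecule, C1 carries a methyl group and a hydrogen and is double-bonded to S4. The step drawn here, read from left to right, is a 1,3-dipolar cycloaddition of a nitrile oxide to a thiocarbonyl group. Partner A is `[O-:6][N+:5]#[C:2]Cl`, which bears C2, N5 and O6, and partner B is `C[CH:1]=[S:4]`, which bears C1 and S4.

Comparing the two sides of the arrow, I count two bonds that form: C2-S4 and O6-C1. They close a five-membered ring made of C1, O6, N5, C2 and S4. S4-C1 drops to a single bond, and C2-N5 drops to a double bond. The chlorine ends up on the ring carbon between N5 and S4, and the methyl group on the ring carbon between O6 and S4.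

That leaves several things the drawing cannot tell me. How far apart are the new partners at the top of the path? Does anything stop on the way there as an intermediate? What does it cost to bend each molecule into shape? How high is the climb, and where does it end?

Take the distances to begin with. The calculation has the five reacting atoms in a ring, with 2.55 Å for C2-S4 and 2.43 Å for O6-C1 at the transition state. For comparison, the finished ring has a C2-S4 distance of 1.77 Å at the product end of the path and an O6-C1 distance of 1.43 Å. As for intermediates, the path runs in one stage.

Distances alone are hard to judge, so I turn to bond orders. By bond order is meant the Wiberg bond order in the IAO basis, by charge the IAO charge, at B3LYP-D3(BJ)/def2-SVP. How much of each new bond exists at the top? C2-S4 has covered 19% of the way to its product bond order at the transition state, and O6-C1 has covered 17% of the way to its product bond order. The bond order of C2-S4 at the transition state, 0.20, and that of O6-C1, 0.17, are about the same. The bonds already present in the partners carry a C2-N5 bond order of 2.12 at the transition state, an S4-C1 bond order of 1.71 and an O6-N5 bond order of 1.42. Where does that place the top of the path? On average the two forming bonds stand at 18% of their change in bond order, and the transition state is early.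

Now for the energies. Energies are given in electronic energy at ωB97M-V/def2-TZVP//B3LYP-D3(BJ)/def2-SVP in the gas phase, unless something else is named, and a barrier is counted from the complex of the two partners. What does each molecule pay to reach this shape? The electronic distortion energy of partner B at B3LYP-D3(BJ)/def2-SVP in the gas phase, 1.2 kcal/mol, is smaller than that of partner A, 7.8 kcal/mol. Against that cost stands an electronic interaction energy of -11.8 kcal/mol between the two distorted partners at the transition state at B3LYP-D3(BJ)/def2-SVP in the gas phase. Which filled orbital lies closer to the empty orbital of the other molecule? The gap from the HOMO of partner B to the LUMO of partner A at B3LYP-D3(BJ)/def2-SVP, 5.7 eV, is larger than the gap from the HOMO of partner A to the LUMO of partner B at B3LYP-D3(BJ)/def2-SVP, 5.1 eV.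

That brings me to the question I care about most: how high is the climb? The calculation gives a barrier of 5.8 kcal/mol in electronic energy above the complex of the two partners at ωB97M-V/def2-TZVP//B3LYP-D3(BJ)/def2-SVP in the gas phase. And where does the step end? It finishes with a -53.3 kcal/mol reaction energy in electronic energy between the minima at the two ends of the path at ωB97M-V/def2-TZVP//B3LYP-D3(BJ)/def2-SVP in the gas phase.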